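Faced with `CC(N1CCCN(C1=O)c1cc(c(F)cc1)C(F)(F)F)(C)[C:7]([O-:8])=O.[CH3:4][Cl:6]>>C1CN(C(C)(C)[C:7]([O:8][CH3:4])=O)C(N(C1)c1cc(C(F)(F)F)c(F)cc1)=O.[Cl-:6]`, the forecaster thought of O8 reaching C4 from the side opposite Cl6, with chloride leaving in the same step. In kind, the step is an SN2 attack on an alkyl halide by a carboxylate. As drawn, O8-C4 forms and C4-Cl6 breaks. The carboxylate sits on a carbon bearing two methyl groups and one nitrogen of a six-membered cyclic urea. The other ring nitrogen carries an aryl ring with a fluorine and a trifluoromethyl group.

How high should the barrier be? The forecaster reasoned that the bare carboxylate should be a fairly good attacker. It reasoned that charge shared over two oxygens should make that attacker much weaker than a hydroxide or an alkoxide. It judged that the saddle point should sit slightly above the separated partners in electronic energy. It argued that counting free energy from separated molecules should add an entropy penalty for joining two species. The large aryl urea framework was thought to stabilise the anion and make it a little less eager to react. The two methyl groups near O8 should matter little in the forecaster's view. The forecaster concluded with one figure for the free energy barrier.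

The saddle point should lean somewhat toward the reactants. C4-Cl6 should be stretched beyond its length in chloromethane, and O8-C4 should stay long compared with the finished ester bond. It guessed one length for each of the two bonds.

Now to the calculation. A neural network potential named OrbMol v2 provided the structures and energies. Values are gas-phase free energy (1 atm, 298 K, low modes after Grimme), counted from the separate molecules, save where noted. For this pair the computation returns an 18.9 kcal/mol barrier. The blind forecast of 16.0 kcal/mol for the barrier turned out 2.9 kcal/mol too low. The path began from a single initial conformer.

Next, the saddle point itself. Bond orders (Wiberg) and charges were taken from GFN2-xTB. Around C4 the optimised structure shows O8-C4-Cl6 at 176° at the saddle. Chloromethane on the reactant side has C4-Cl6 of length 1.81 Å in the path's first minimum, and the saddle point has C4-Cl6 at 2.27 Å in the transition structure. The forecast of 2.20 Å for C4-Cl6 ended up 0.07 Å too short. The bonding at C4 shows a bond order of 0.51 for C4-Cl6, beside a bond order of 0.36 for O8-C4. At the carboxylate carbon the computed structure has a bond order of 1.39 for C7-O8. Between the two reactants, the substrate has given up charge at the saddle point, and the chloromethane has taken up charge at the saddle point. That leaves the bond to the ester oxygen. The ester product has O8-C4 at 1.44 Å in the path's last minimum, and the saddle point has O8-C4 measuring 1.99 Å in the transition state. The guess of 1.95 Å for O8-C4 proved 0.04 Å too short. The potential approximates ωB97M-V with def2-TZVPD.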